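Which bonds change in the step `C[c:4]1[n:3][n:1](-c2cccc(-c3ncco3)c2)[c:5](=O)[o:8]1>>C[C:4]#[N+:3][N-:1]c1cccc(-c2ncco2)c1.O=[C:5]=[O:8]`, and what is its barrier? A methyl group sits on C4, and an aryl group sits on N1: a phenyl ring whose meta position bears an oxazole ring, joined there through the oxazole carbon that lies between its nitrogen and its oxygen. C5, the neighbour of N1, bears an exocyclic carbonyl oxygen, and O8 is the ring oxygen between C5 and C4. The step drawn here, read from left to right, is a loss of carbon dioxide from a 1,3,4-oxadiazol-2(3H)-one to a nitrile imine.

The reactant is built on a five-membered ring of two nitrogens, two carbons and one oxygen. Read round that ring, the atoms run C4, N3, N1, C5, O8, and O8 is bonded back to C4. N3 bears no substituent and is bonded to C4 and N1 alone. The methyl group, the aryl group and the carbonyl oxygen are the only groups outside the ring. Two bonds break, C4-O8 and N1-C5, both of them ring bonds, one on each side of the C5 and O8 pair. The ring is thereby cut into two pieces: one holds C5, O8 and the carbonyl oxygen, and the other holds C4, N3 and N1 with their groups. The phenyl and oxazole rings stand unchanged in the drawn product. C5-O8 rises to a double bond, so C5 now bears two double bonds to oxygen, in carbon dioxide. C4-N3 rises to a triple bond, with the methyl group still on C4 and a formal positive charge on N3, and N1, still bearing the aryl group, has a formal negative charge.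

Electronic energies in the gas phase, barriers from the reactant at its lowest located minimum; both levels on geometries from B3LYP-D3(BJ)/def2-SVP. The barrier of this step: 53.5 kcal/mol at B3LYP-D3(BJ)/def2-SVP; 59.0 kcal/mol at ωB97M-V/def2-TZVP; the move, +5.5 kcal/mol. In its class, 35 steps computed alike, the same change comes to +5.6 kcal/mol in the median and to between +5.1 kcal/mol and +6.7 kcal/mol in eight of ten: this step lies inside that span. A next step of this class computed alike: its barrier at B3LYP-D3(BJ)/def2-SVP plus the class's median, give or take 1.1 kcal/mol, is what to expect at ωB97M-V/def2-TZVP: it held in eight of ten or more of these steps. This step's own sum, 59.1 kcal/mol, misses its barrier at ωB97M-V/def2-TZVP by 0.1 kcal/mol: within the allowance.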